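How does the barrier of this ethene loss depend on the calculation, and what do I allow for on a next step of its class? Let us begin with the drawing, `C[Si](C)(C)[C:2]1=[CH:3][C@H:5]2[CH:11]=[CH:9][C@@H:7]1[CH2:1][CH2:6]2>>C[Si](C)(C)[c:2]1[cH:3][cH:5][cH:11][cH:9][cH:7]1.[CH2:1]=[CH2:6]`: a trimethylsilyl group sits on C2, right next to the bridgehead carbon C7, and each of the bridgehead carbons C5 and C7 bears one hydrogen. As drawn, from left to right, this step is a retro-Diels-Alder loss of an alkene from a bicyclooctadiene to an arene. The reactant `C[Si](C)(C)[C:2]1=[CH:3][C@H:5]2[CH:11]=[CH:9][C@@H:7]1[CH2:1][CH2:6]2` has three two-carbon bridges between C5 and C7: C3 and C2 joined by a double bond, C11 and C9 joined by a double bond, and the saturated pair C6 and C1, two methylene carbons. Two bonds break, C5-C6 and C7-C1. C1-C6 rises to a double bond, and the two methylene carbons leave as ethene, `C=C`. What is new in the other product, `C[Si](C)(C)[c:2]1[cH:3][cH:5][cH:11][cH:9][cH:7]1`, is the aromaticity of the six-membered ring of C2, C3, C5, C11, C9 and C7, in which C5 and C7 are each bonded to two ring carbons and one hydrogen alone. Both barriers are electronic energies in the gas phase, counted from the reactant at its lowest located minimum, on geometries from B3LYP-D3(BJ)/def2-SVP. This step's barrier reads 33.0 kcal/mol at M06-2X/def2-TZVP and 36.1 kcal/mol at ωB97M-V/def2-TZVP, a move by +3.1 kcal/mol. The 124 steps of its class computed alike show +3.2 kcal/mol in the median for that change, eight of ten between +2.9 kcal/mol and +3.5 kcal/mol: this step lies inside that span. The barrier at ωB97M-V/def2-TZVP of a next step computed alike is estimated by its barrier at M06-2X/def2-TZVP with the class's median added, give or take 0.3 kcal/mol: the sum lay that near in eight of ten or more of the steps counted. Two distances for this step: 3.1 kcal/mol between its barriers at M06-2X/def2-TZVP and at ωB97M-V/def2-TZVP as they stand, 0.1 kcal/mol once the median is added (36.2 kcal/mol): the latter is within the allowance. The 124 steps counted include this step.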